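What does the step `CC[C@:7]1(C(F)(F)F)[CH2:9][C:2](=O)[O:4]1>>CC[C:7](C(F)(F)F)=[CH2:9].O=[C:2]=[O:4]` make and break at its labelled atoms, and what stands on each side? In the reactant, C7 carries a trifluoromethyl group and an ethyl group and is the one stereocentre; C9, bonded to C7, is a methylene carbon; C2 carries the carbonyl oxygen and is bonded to the ring oxygen O4. As drawn, from left to right, this step is a loss of carbon dioxide from a beta-lactone ([2+2] cycloreversion to an alkene). The left side is one molecule, `CC[C@:7]1(C(F)(F)F)[CH2:9][C:2](=O)[O:4]1`, with a four-membered ring. The right side is two molecules: the alkene `[CH2:9]=[C:7](CC)C(F)(F)F` and carbon dioxide `O=[C:2]=[O:4]`. The C7-O4 bond breaks and the C9-C2 bond breaks, and these two breaks part the ring atoms into two sets: C7 and C9 in the alkene, C2 and O4 in carbon dioxide. The C9-C7 single bond rises to a double bond, the new double bond of the alkene. The O4-C2 single bond rises to a double bond, and C2 ends with two double bonds to oxygen, one of them to the former carbonyl oxygen. In the alkene, C7 is the substituted end of the double bond and C9 its methylene end, and the stereocentre of the reactant is gone. No atom on either side carries a formal charge, and no bond between a new pair of atoms appears.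

Throughout this class one molecule becomes two; a single level serves throughout, B3LYP-D3(BJ)/def2-SVP in the gas phase, for geometries and harmonic frequencies too; for both reaction energies the reactant side's energy is taken off the product side's: a difference between the separate, relaxed molecules of the two sides; each species counts as an ideal gas at 1 atm, 298.15 K. For this step the calculation gives a reaction energy of -8.7 kcal/mol in electronic energy and of -22.3 kcal/mol in free energy: its correction is -13.6 kcal/mol. By itself the entropy term is -12.0 kcal/mol: each of the two products has translation and rotation of its own, where the one reactant had a single share; beside the entropy term stands -1.6 kcal/mol of zero-point energy and thermal enthalpy. Taking every class together, over 8,144 computed steps in which one molecule becomes two, none larger than 24 non-hydrogen atoms, -15.1 kcal/mol is the median correction, and from -17.1 kcal/mol to -13.3 kcal/mol lie four in five; so a step of no known class is estimated by its electronic reaction energy less 15.1 kcal/mol, with 2.0 kcal/mol as the margin. The margin is too narrow for some kinds of splitting, though, which take off about 18 kcal/mol. Among 172 counted steps of this class the median correction is -13.4 kcal/mol; -14.3 kcal/mol to -13.1 kcal/mol holds four in five; this step's own correction lies inside that range. On a further step of the class the estimate of the reaction energy in free energy is its electronic reaction energy less 13.4 kcal/mol, give or take 0.9 kcal/mol (how far that range reaches from its median); it is the correction's spread that the margin measures: how accurate the reaction energy is at this level is another matter. On this step the coarser rule gives -23.8 kcal/mol against -22.3 kcal/mol computed: 1.5 kcal/mol apart, inside the coarser rule's margin of 2.0 kcal/mol. The class's rule yields -8.7 kcal/mol less 13.4 kcal/mol, that is -22.1 kcal/mol, and leaves 0.2 kcal/mol to the computed -22.3 kcal/mol: inside the class's margin of 0.9 kcal/mol; on this step the class's rule is the closer of the two.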